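How far along its path does the saddle point of this step lie, and where does that stand among the steps of its class?

At the reactant end of the path every bond still stands as drawn on the left of `[OH+]=[C:2]([CH:7]=[CH2:4])/[CH:5]=[CH:6]/[c:9]1ccccc1>>O[C:2]1=[CH:5][C@@H:6]([c:9]2ccccc2)[CH2:4][CH+:7]1`, and the species there is an open-chain cation. As drawn, from left to right, this step is a Nazarov cyclisation.

The cation is a chain of five carbon atoms, running C4, C7, C2, C5, C6. C2 stands in the middle of the chain and is joined by a double bond to the oxygen atom, which carries one hydrogen and the formal positive charge; this is a protonated ketone. To one side of C2 lies C7, a carbon with one hydrogen, joined by a double bond to C4, and C4 is a methylene end with two hydrogens and nothing else. To the other side lies C5, also a carbon with one hydrogen, joined by a double bond to C6. C6 carries one hydrogen and a phenyl group, attached through the ring carbon C9. The two ends of the chain, C4 and C6, are the atoms that meet in this step, and as drawn they bear different groups: hydrogens alone on C4, the phenyl group on C6. The neighbours of those ends, C7 and C5, bear hydrogen alone.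

One bond forms: C4-C6, the new bond between the two ends. It closes a five-membered ring made of C2, C5, C6, C4 and C7. C4-C7 drops to a single bond, and C5-C6 drops to a single bond. No bond breaks. On the right of the arrow, C4 is a ring methylene between C6 and C7, and C6 is a stereocentre bearing the phenyl group and one hydrogen. C2 keeps its oxygen, drawn there as a neutral hydroxyl group, and is joined by a double bond to C5. The formal positive charge is drawn on C7, the ring carbon between C2 and C4, which carries one hydrogen.

The bond to watch along the path is C4-C6. How high is the saddle point, and how far has C4-C6 come there?

At B3LYP-D3(BJ)/def2-SVP in the gas phase: electronic energies, counted from the minimum at the reactant end of the path; a bond's progress is the share made of its change in Wiberg bond order between the path's two ends. The step has a barrier of 24.7 kcal/mol and a reaction energy of +14.2 kcal/mol. At the saddle point C4-C6 measures 1.96 Å (bond order 0.51). At the saddle point the forming bond has come 51% of its way; its class, 34 steps computed alike, has a median of 45%, with eight of ten from 36% to 51%: this step lies at the upper edge of that span. Up to a reaction energy of -2.8 kcal/mol, their median, these steps make up the half with the lower reaction energies, with saddle points at a median of 38%; the other half at 48%: in this class the bonds have come less far at the saddle points of the steps with the lower reaction energies; this step is of the half with the higher reaction energies. From class to class: of the 87 classes computed alike, the third whose median reaction energies are the most downhill (-107.9 kcal/mol to -31.5 kcal/mol) has its classes' saddle points at a median of 27%, the middle third 39%, the third at the uphill end (-9.5 kcal/mol to +39.7 kcal/mol) 51%; this step's class, at -2.8 kcal/mol, is of the last third; for related steps textbooks know this direction, the more downhill the earlier the saddle point, as the Hammond postulate.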